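`O=C1CC/[N+:2](=[CH:8]\C2CC2)[N-:3]1.N#CC[N:1]=[CH2:9]`

The bonds we have to make are C8-N1 and N3-C9, and the reaction as drawn on our board is `O=C1CC/[N+:2](=[CH:8]\C2CC2)[N-:3]1.N#CC[N:1]=[CH2:9]>>N#CC[N:1]1[C@H:8](C2CC2)[N:2]2CCC(=O)[N:3]2[CH2:9]1`. Nothing breaks outright: C8-N2 drops to a single bond, and N1-C9 drops to a single bond. As drawn, from left to right, this step is a 1,3-dipolar cycloaddition of an azomethine imine to an imine. Partner A is `O=C1CC/[N+:2](=[CH:8]\C2CC2)[N-:3]1`, which bears N2, N3 and C8, and partner B is `[CH2:9]=[N:1]CC#N`, which bears N1 and C9.

Let us look at the groups. Partner A carries a five-membered ring with a carbonyl group. In the drawing, N2 has the formal positive charge and N3 the formal negative charge; N3 is joined to the carbonyl carbon, and C8 bears a cyclopropyl group. In partner B, N1 bears a cyanomethyl group and C9 is a methylene end.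

So we have questions. Does an intermediate lie between the two ends of the path? How long are the new bonds at the saddle point? Which partner gives electrons to which? What does it cost to bend each partner into shape?

We take the path itself. The path has a single stage, and the saddle point has a single imaginary frequency of 418i cm-1. The optimised structure there has C8-N1 at 2.12 Å and N3-C9 at 1.95 Å at the transition state. For comparison, we write beside them C8-N1 at 1.47 Å at the product end of the path and N3-C9 at 1.44 Å.

We need a measure next: by bond order is meant the Wiberg bond order in the IAO basis, by charge the IAO charge, at B3LYP-D3(BJ)/def2-SVP. On that measure, C8-N1 has covered 39% of the way to its product bond order at the transition state, and N3-C9 has covered 48% of the way to its product bond order. The two drawn double bonds show C8-N2 with a bond order of 1.36 and N1-C9 with a bond order of 1.45. The transition state is central.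

Now, the flow of electrons. Partner A has given up 0.12 e of charge at the transition state, and partner B has taken up 0.12 e of charge at the transition state. Turning to the frontier orbitals, the gap from the HOMO of partner A to the LUMO of partner B at B3LYP-D3(BJ)/def2-SVP, 4.5 eV, is smaller than the gap from the HOMO of partner B to the LUMO of partner A at B3LYP-D3(BJ)/def2-SVP, 6.4 eV.

We come to the energies. Unless something else is named, barriers are counted from the complex of the two partners and given in electronic energy, in the gas phase, at ωB97M-V/def2-TZVP//B3LYP-D3(BJ)/def2-SVP. This step's numbers are for its exo transition state. What does the bending cost? In the calculation, the electronic distortion energy of partner A at B3LYP-D3(BJ)/def2-SVP in the gas phase, 16.1 kcal/mol, is larger than that of partner B, 10.8 kcal/mol. Between the bent partners we find an electronic interaction energy of -26.1 kcal/mol between the two distorted partners at the transition state at B3LYP-D3(BJ)/def2-SVP in the gas phase.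

How high is the climb? The calculation gives a barrier that comes to 18.3 kcal/mol above the complex of the two partners, in electronic energy at ωB97M-V/def2-TZVP//B3LYP-D3(BJ)/def2-SVP in the gas phase. And where does the step end? At the close of the path stands a reaction energy of -22.5 kcal/mol between the minima at the two ends of the path, in electronic energy at ωB97M-V/def2-TZVP//B3LYP-D3(BJ)/def2-SVP in the gas phase.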